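What could the forecaster see? Only the drawn reaction, `C[N:9](C)[CH:7](C)[C:5](=O)[O:8]O>>C[N:9](C)[C:5](=O)[CH:7](C)[O:8]O`, the list of bonds that change, and the question. It saw no energy, no length, no bond order. I take the same view and read the structures myself.

In the reactant `C[CH:7]([C:5](=O)[O:8]O)[N:9](C)C`, C7 carries a methyl group and the dimethylamino nitrogen N9. Next to it stands the carbonyl carbon C5, which bears the hydroperoxy group through O8. In the product `C[CH:7]([O:8]O)[C:5](=O)[N:9](C)C`, N9 is bonded to C5 and O8 is bonded to C7. Two groups on neighbouring carbons have traded places. I commit to the bookkeeping. C7-N9 breaks. C5-O8 breaks. C7-O8 forms. N9-C5 forms. The four reacting atoms make a ring of four atoms at the transition state.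

Now the forecaster's reasoning. The forecaster reasoned that the lone pair on nitrogen would attack the carbonyl carbon readily. It thought that the weak oxygen-oxygen linkage would make O8 a tolerable leaving group. The forecaster argued that a small ring with two bonds forming and two breaking would be badly aligned with the carbonyl pi system. It pictured C7 as a partly cationic centre with only a methyl group to help. The forecaster concluded that the barrier should be high despite a product it expected to be favoured. On geometry, the forecaster expected the new bond from nitrogen to the carbonyl carbon to be somewhat more advanced than the loss of O8. It guessed a stretched but uncleaved C5-O8 and a forming N9-C5. With making and breaking thought to be evenly shared, the forecaster expected a central transition state.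

I turn to the calculation, geometry before energy. The saddle point shows 2.27 Å for C7-N9 and 1.59 Å for C5-O8 and 2.27 Å for C7-O8 and 1.47 Å for N9-C5 at the transition state. I need a definition before I go on: by bond order is meant the Wiberg bond order in the IAO basis, by charge the IAO charge, at B3LYP-D3(BJ)/def2-SVP on the data set's geometries. At the carbonyl carbon the calculation gives a bond order of 0.88 for N9-C5 at the transition state and a bond order of 0.64 for C5-O8. At C7 it gives a bond order of 0.31 for C7-N9 and a bond order of 0.23 for C7-O8. How far has each bond come? On the two bonds to nitrogen: N9-C5 stands at 70% of its change in bond order, and C7-N9 stands at 69% of its change in bond order. On the two bonds to oxygen: C5-O8 stands at 42% of its change in bond order, and C7-O8 stands at 23% of its change in bond order. Over the whole ring, on average the four forming and breaking bonds stand at 51% of their change in bond order. What about the charge at C7? The calculation gives a charge of 0.05 e on C7.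

Next I ask how high the saddle point stands. A convention comes before any value: energies are given in electronic energy at B3LYP-D3/TZVP in the gas phase, unless something else is named, and a barrier is counted from the reactant as the data set optimised it on its own. Bond orders and charges are ours, at B3LYP-D3(BJ)/def2-SVP on the geometries of the RGD1 data set; the energies are that set's own, at B3LYP-D3/TZVP; the set assigned the saddle point to this reaction with a trained classifier, and it reports no path followed from it at a DFT level. The data set lists this step in the opposite direction: the side told here as the reactant is the one that it lists as the product, and the barrier told here is counted from the data set's own energies of the saddle point and of that side. For the climb the calculation gives a 70.8 kcal/mol barrier in electronic energy at B3LYP-D3/TZVP in the gas phase (above the reactant as the data set optimised it on its own). Between the two sides it gives a reaction energy of -3.9 kcal/mol in electronic energy at B3LYP-D3/TZVP in the gas phase (between the molecules of the two sides, each as the data set optimised it on its own). For the way back it gives a reverse barrier of 74.7 kcal/mol in electronic energy at B3LYP-D3/TZVP in the gas phase (above the product as the data set optimised it on its own).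

Now I go item by item. On the barrier: the blind forecast of 45.0 kcal/mol for the barrier in electronic energy at B3LYP-D3/TZVP in the gas phase (above the reactant as the data set optimised it on its own) lies 25.8 kcal/mol under the calculated value. On the breaking bond at the carbonyl carbon: the blind forecast of 1.95 Å for C5-O8 at the transition state is 0.36 Å longer than the calculated value. On the forming bond to nitrogen: the forecast of 1.85 Å for N9-C5 is 0.38 Å longer than the calculated value. On the position of the saddle point: the blind forecast that the transition state would be central holds: the saddle point is central.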